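Four bonds have to change in `C[NH:2][C@@H:3](C)[C:7](C)(C)[O:4]N>>C[NH:2][C:7](C)(C)[C@@H:3](C)[O:4]N`: C7-N2 forms, C3-O4 forms, C7-O4 breaks and C3-N2 breaks. In this step, as in every member of its class, a carbon-nitrogen bond forms, a carbon-oxygen bond forms, a carbon-nitrogen bond breaks and a carbon-oxygen bond breaks; the members are steps that start from one molecule, all from two public data sets and recomputed here. For the class it counts which bonds change and which of them share an atom, nothing else in the molecule; no member has more than 9 non-hydrogen atoms. The reactant is an open-chain molecule with a two-carbon backbone, C3 bonded to C7. C3 carries one hydrogen and one methyl group and is a stereocentre as drawn; its third substituent is N2, the nitrogen of a methylamino group, which bears one hydrogen and one methyl group of its own. C7 carries two methyl groups and O4, and it bears no hydrogen. O4 belongs to an aminooxy group: its second bond runs to a terminal amino nitrogen that stands outside the set of reacting atoms. In the product, C7 bears the methylamino group and its two methyl groups, and C3 bears the aminooxy group, its hydrogen and its methyl group. At the saddle point, N2, C3, O4 and C7 form a ring of four atoms. Measured from the minimum at the reactant end of the path, the two barriers share one level, B3LYP-D3(BJ)/def2-SVP in the gas phase, which also gave geometries and harmonic frequencies; in this class one molecule passes through the saddle point. To the electronic barrier is added the change in zero-point energy, the energy that a molecule's vibrations keep even at absolute zero. This step's barrier goes from 74.7 kcal/mol in electronic energy to 70.5 kcal/mol with zero-point energy: by -4.2 kcal/mol. 104 of this class's steps give a median correction of -4.0 kcal/mol; their middle four fifths span -4.6 kcal/mol to -2.8 kcal/mol; the step told here lies inside that range. A margin of 1.2 kcal/mol around the electronic barrier less 4.0 kcal/mol took in at least four in five of these steps: keep it for a further step. On this step the rule predicts 70.7 kcal/mol, the calculation finds 70.5 kcal/mol, 0.2 kcal/mol away, inside the margin.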